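`C[C:1]1=[C:9](O)C[O:5][C:2]1=O`

Student: What does a hydroxy group on C9 do to this ring contraction, compared with plain hydrogen there?

Tutor: Begin with the drawn structures. The hydroxy member starts from `C[C:1]1=[C:9](O)C[O:5][C:2]1=O`, the hydrogen member from `C[C:1]1=[CH:9]C[O:5][C:2]1=O`. Each is a ring of five atoms holding a lactone. C1 carries a methyl group and is double-bonded to C9. C2 is the carbonyl carbon, joined to C1 and to the ring oxygen O5. A methylene group links O5 to C9. The varied group sits directly on C9.

Now read the change in `C[C:1]1=[C:9](O)C[O:5][C:2]1=O>>C[C:1](=[C:2]=O)[C:9]1(O)C[O:5]1`. C9-O5 forms, and this closes an epoxide. C2-O5 breaks, and C2 ends as the middle carbon of a ketene. C9-C1 drops to a single bond, and C2-C1 rises to a double bond. The reacting atoms C1, C2, O5 and C9 form a ring of four atoms at the transition state. The hydroxy group therefore stands on an atom that receives a new bond.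

That leaves several questions. How high is each barrier? What charge does C9 carry at the saddle point? How far have the two bonds to O5 come? Where does the step end?

For the energies, barriers are counted from the minimum at the reactant end of the path; unless something else is named they are given in electronic energy, in the gas phase, at ωB97M-V/def2-TZVP//B3LYP-D3(BJ)/def2-SVP. On the barrier, going from the hydrogen member to the hydroxy member lowers the barrier in electronic energy above the minimum at the reactant end of the path at ωB97M-V/def2-TZVP//B3LYP-D3(BJ)/def2-SVP in the gas phase by 13.4 kcal/mol, from 82.5 kcal/mol to 69.1 kcal/mol.

Next, the transition states. A note on terms: charges are IAO charges and bond orders are Wiberg bond orders in the IAO basis, at B3LYP-D3(BJ)/def2-SVP. The group stands on C9. The charge there comes up at once, and the charge on C9 at the transition state of the hydroxy member, 0.38 e, is more positive than that at the transition state of the hydrogen member, 0.07 e. Its new bonding partner is O5. The hydroxy member shows O5 with a charge of -0.50 e at the transition state of the hydroxy member, and the hydrogen member shows O5 with a charge of -0.48 e at the transition state of the hydrogen member.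

Which of the two bonds to O5 has travelled further in the hydroxy member? In the calculation, C2-O5 is further along than C9-O5 at the transition state of the hydroxy member. As for the place of the saddle point on the path, the transition state is central in both members. Beyond that, the two members are about the same in the mean share of their change in bond order that the two forming and breaking bonds have made, the charge on C2 and the synchronicity, all at the transition state.

Then the end of the step: the reaction energy in electronic energy between the minima at the two ends of the path at ωB97M-V/def2-TZVP//B3LYP-D3(BJ)/def2-SVP in the gas phase for the hydroxy member, 48.0 kcal/mol, is lower than that for the hydrogen member, 50.5 kcal/mol.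

One more look, at the level of the geometries themselves. There the hydrogen member has a barrier of 79.9 kcal/mol in electronic energy above the minimum at the reactant end of the path at B3LYP-D3(BJ)/def2-SVP in the gas phase for the hydrogen member. The hydroxy member has a barrier of 67.8 kcal/mol in electronic energy above the minimum at the reactant end of the path at B3LYP-D3(BJ)/def2-SVP in the gas phase for the hydroxy member.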